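`C=CC[N+:6](=[CH2:9])[O-:8].O=[N+]([O-])/[CH:5]=[CH:2]/C(F)(F)F`

We have two bonds to make, C9-C2 and O8-C5, and the whole change on the board is `C=CC[N+:6](=[CH2:9])[O-:8].O=[N+]([O-])/[CH:5]=[CH:2]/C(F)(F)F>>C=CC[N:6]1[CH2:9][C@@H:2](C(F)(F)F)[C@H:5]([N+](=O)[O-])[O:8]1`. The step drawn here, read from left to right, is a 1,3-dipolar cycloaddition of a nitrone to an alkene. Each of the two new bonds joins one end of the nitrone to one end of the alkene: C9-C2 is a new carbon-carbon bond and O8-C5 a new carbon-oxygen bond. On the left of the arrow, C9-N6 and C2-C5 are drawn double; C9-N6 drops to a single bond and C2-C5 drops to a single bond.

Let us take the partners one at a time. The nitrone is `C=CC[N+:6](=[CH2:9])[O-:8]`: N6 carries the positive formal charge, an allyl group and the methylene end C9, while O8 carries the negative formal charge. The alkene is `O=[N+]([O-])/[CH:5]=[CH:2]/C(F)(F)F`: C5 bears the nitro group and C2 bears the trifluoromethyl group. The product is `C=CC[N:6]1[CH2:9][C@@H:2](C(F)(F)F)[C@H:5]([N+](=O)[O-])[O:8]1`. Its ring has five atoms: N6, C9, C2, C5 and O8. C2 keeps the trifluoromethyl group, C5 keeps the nitro group, and N6 keeps the allyl group. The path we follow in the calculation is the endo one, with the nitro group as the reference group.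

We walk this path from the reactant end, and we fix our terms now. For the energies, the setting, unless another is named: electronic energy, B3LYP-D3(BJ)/def2-SVP, the gas phase, with a barrier measured from the complex of the two partners. For the bonds, by bond order is meant the Wiberg bond order in the IAO basis.

The atoms to watch are the pairs C9, C2 and O8, C5: 2% of the way along the stretch of the path in which the bonds change, the electronic energy at B3LYP-D3(BJ)/def2-SVP in the gas phase lies 2.1 kcal/mol above the complex of the two partners; C9-C2 measures 2.68 Å (bond order 0.09), O8-C5 measures 2.43 Å (0.10).

Where does the transition state lie? The transition state comes at 46% of the stretch of the path in which the bonds change. How high does it stand? The climb comes out as a barrier of 7.5 kcal/mol in electronic energy above the complex of the two partners at B3LYP-D3(BJ)/def2-SVP in the gas phase. Beside it stands a barrier of 10.7 kcal/mol in electronic energy above the complex of the two partners at ωB97M-V/def2-TZVP//B3LYP-D3(BJ)/def2-SVP in the gas phase.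

How far have the two forming bonds come at that saddle point? At the transition state the two forming bonds stand, on average, at 36% of their change in bond order; under 40% counts as early and over 60% as late, so it is early; the per cent of the stretch measures something else, the place on the way.

Do C9-C2 and O8-C5 change together or one after the other? Along the path C9-C2 changes before O8-C5. C9-C2 reaches half of its change at 50% of the stretch of the path in which the bonds change, and O8-C5 reaches half of its change at 66% of that stretch. The path runs in one stage.

Now we look at C9-C2 and O8-C5 again: 98% of the way along the stretch of the path in which the bonds change, the electronic energy at B3LYP-D3(BJ)/def2-SVP in the gas phase lies 19.3 kcal/mol below the complex of the two partners; C9-C2 measures 1.59 Å (bond order 0.93), O8-C5 measures 1.51 Å (0.91). The path goes on beyond the point at 98% of that stretch: the energy there is still 7.4 kcal/mol above the minimum at the product end of the path. For the whole step the calculation gives a -26.7 kcal/mol reaction energy in electronic energy between the minima at the two ends of the path at B3LYP-D3(BJ)/def2-SVP in the gas phase.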